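What is the barrier when formic acid reacts with formamide, and how much does the figure depend on the calculation?

Begin with the drawing, `O=[CH:3][OH:2].N[CH:6]=[O:9]>>O=[C:3]=[O:2].N[CH2:6][OH:9]`, and with what sits on its reacting atoms: C3 of formic acid bears H3, the hydroxyl oxygen O2 and a second, doubly bonded oxygen, and C6 of formamide bears an amino group, its own hydrogen and the doubly bonded O9. The bonds that change in this step: a carbon-hydrogen bond forms, a hydrogen-oxygen bond forms, a carbon-hydrogen bond breaks, a hydrogen-oxygen bond breaks, a carbon-oxygen single bond becomes a double bond and a carbon-oxygen double bond becomes a single bond; the members of its class, steps that start from two molecules, drawn from a public data set and recomputed here, share this pattern. The class takes in which changing bonds share an atom and leaves out all else in a structure; in size the members go up to 9 non-hydrogen atoms.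

Formic acid supplies both hydrogens that change partners, one from its carbon and one from its oxygen, and formamide, the amide of that same acid, takes up both. H3 passes from carbon to carbon: H3-C3 breaks and C6-H3 forms. H2 passes from oxygen to oxygen: O2-H2 breaks and O9-H2 forms. At the saddle point the reacting atoms form a ring of six atoms. C3-O2 rises to a double bond, and C3 now bears two doubly bonded oxygens, which makes carbon dioxide. C6-O9 drops to a single bond, and C6 now bears the amino group, two hydrogens and a hydroxyl group, which makes aminomethanol.

On geometries from B3LYP-D3(BJ)/def2-SVP throughout: electronic energies in the gas phase, with barriers from the separated molecules. Between B3LYP-D3(BJ)/def2-SVP and ωB97M-V/def2-TZVP this step's barrier moves by +9.6 kcal/mol: from 25.6 kcal/mol to 35.2 kcal/mol. That move has a median of +9.1 kcal/mol in its class (30 steps computed alike) and runs from +8.1 kcal/mol to +10.1 kcal/mol in eight of ten: this step lies inside that span. With the median of the class added, the barrier at B3LYP-D3(BJ)/def2-SVP met the one at ωB97M-V/def2-TZVP within 1.0 kcal/mol in eight of ten or more of the counted steps; the same sum and allowance serve for a next step computed alike. With nothing added this step's barrier at B3LYP-D3(BJ)/def2-SVP lies 9.6 kcal/mol from the one at ωB97M-V/def2-TZVP; the class's median brings it to 34.7 kcal/mol, which is 0.5 kcal/mol off: within the allowance. The 30 steps counted include this step.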